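`c1c[cH:3][n:5]cn1`

Start with what sits at the reacting atoms: C3 is a ring carbon carrying H3, and the atom bonded right next to it, N5, is a ring nitrogen carrying no hydrogen, with no substituent on either: `c1c[cH:3][n:5]cn1>>c1c[c-:3][nH+:5]cn1`. The bonds that change in this step: a hydrogen-nitrogen bond forms and a carbon-hydrogen bond breaks; the members of its class, steps that start from one molecule, drawn from two public data sets and recomputed here, share this pattern. In the steps of one class the same bonds change and the same ones share an atom; the members have at most 9 non-hydrogen atoms.

Now this step in detail. The reactant is pyrimidine, a neutral six-membered ring of four carbons and two nitrogens, with one hydrogen on each carbon and nothing else attached. The two nitrogens are separated by one ring carbon. N5 has that carbon on one side and C3 on the other. C3 has N5 on one side and another ring carbon, with its own hydrogen, on the other. One molecule takes part, and one hydrogen changes its bonding partner. C3-H3 breaks. N5-H3 forms. The two heavy atoms involved are ring neighbours, and H3 is the atom shared by both bonds. In the product, N5 bears the former H3 and a formal positive charge, and C3 bears no hydrogen and a formal negative charge. Those two formal charges sit on adjacent ring atoms, and the molecule as a whole is neutral.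

In this class one molecule passes through the saddle point; level, geometries and harmonic frequencies: B3LYP-D3(BJ)/def2-SVP; an ideal gas, 298.15 K, 1 atm; barriers count from the minimum at the reactant end of the path. From electronic to Gibbs free energy a barrier adds three changes: zero-point energy, thermal enthalpy, and entropy times minus the temperature. In electronic energy the barrier is 87.8 kcal/mol, in free energy 82.8 kcal/mol: this step's correction comes to -5.0 kcal/mol. A lone molecule gives up neither its translation nor much of its rotation on the way up, so the entropy term stays small: -0.9 kcal/mol. Over 197 counted steps of the class: a median correction of -3.7 kcal/mol, -4.4 kcal/mol to -3.0 kcal/mol for four in five; this step's correction lies under that range. With 3.7 kcal/mol taken off, the electronic barrier met the barrier in free energy within 0.7 kcal/mol in at least four of five counted steps; the same serves for a further step of the class. Tried on this step: 87.8 kcal/mol with 3.7 kcal/mol taken off comes to 84.1 kcal/mol; the calculation gives 82.8 kcal/mol: 1.3 kcal/mol off, outside the margin.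

How often such an estimate holds was counted on some computed cases of the class; for further cases it may hold less often.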